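`C[N-:4][N+:7]#[C:1]C(F)(F)F.CC[CH:5]=[C:3](C)C`

The bonds to be made are C1-C5 and N4-C3 in `C[N-:4][N+:7]#[C:1]C(F)(F)F.CC[CH:5]=[C:3](C)C>>CC[C@H:5]1[C:1](C(F)(F)F)=[N:7][N:4](C)[C:3]1(C)C`. Every pair of atoms bonded on the left stays bonded on the right, so the drawing holds no bond that breaks outright. C5-C3 drops to a single bond. C1-N7 is drawn as a triple bond on the left and as a double bond on the right. The left-hand molecule, `C[N-:4][N+:7]#[C:1]C(F)(F)F`, has a chain of three atoms, N4, N7 and C1: N4 carries a methyl group and the formal negative charge, N7 carries the formal positive charge, and C1 carries the trifluoromethyl group. The other molecule, `CC[CH:5]=[C:3](C)C`, has its double bond between C5, which carries an ethyl group and a hydrogen, and C3, which carries two methyl groups. C1 and N4 are the ends of the chain, C5 and C3 the ends of the double bond, so joining them in pairs closes a ring. The ring drawn on the right has five members, C1, N7, N4, C3 and C5, with N7 doubly bonded to C1 and singly bonded to N4. N4 keeps its methyl group there, and C3 keeps both of its methyl groups. The step drawn here, read from left to right, is a 1,3-dipolar cycloaddition of a nitrile imine to an alkene. For the energies that come next, here the level is B3LYP-D3(BJ)/def2-SVP in the gas phase, energies are told in electronic energy and a barrier is measured from the complex of the two partners, save where something else is named. Bond orders are Wiberg bond orders in the IAO basis. The pairs of atoms to look at along the path are C1 and C5, and N4 and C3. 1% of the way along the stretch of the path in which the bonds change, the electronic energy at B3LYP-D3(BJ)/def2-SVP in the gas phase lies 6.6 kcal/mol above the complex of the two partners; C1-C5 measures 2.67 Å (bond order 0.06), N4-C3 measures 2.78 Å (0.04). Where does the transition state lie? The transition state lies at 28% of the stretch of the path in which the bonds change. What do C1-C5 and N4-C3 measure at that place? 28% of the way along the stretch of the path in which the bonds change, the electronic energy at B3LYP-D3(BJ)/def2-SVP in the gas phase lies 9.4 kcal/mol above the complex of the two partners; C1-C5 measures 2.35 Å (bond order 0.23), N4-C3 measures 2.53 Å (0.16). Is the transition state early or late? At the transition state the two forming bonds stand, on average, at 20% of their change in bond order; under 40% counts as early and over 60% as late, so it is early; the per cent of the stretch measures something else, the place on the way. How high is the barrier? The calculation gives a barrier of 9.4 kcal/mol in electronic energy above the complex of the two partners at B3LYP-D3(BJ)/def2-SVP in the gas phase. Beside it stands a barrier of 12.2 kcal/mol in electronic energy above the complex of the two partners at ωB97M-V/def2-TZVP//B3LYP-D3(BJ)/def2-SVP in the gas phase. The path has a single stage. The bonds to look at again are C1-C5 and N4-C3. 97% of the way along the stretch of the path in which the bonds change, the electronic energy at B3LYP-D3(BJ)/def2-SVP in the gas phase lies 42.4 kcal/mol below the complex of the two partners; C1-C5 measures 1.58 Å (bond order 0.96), N4-C3 measures 1.71 Å (0.83). The path goes on beyond the point at 97% of that stretch: the energy there is still 18.7 kcal/mol above the minimum at the product end of the path. The step carries a -61.1 kcal/mol reaction energy in electronic energy between the minima at the two ends of the path at B3LYP-D3(BJ)/def2-SVP in the gas phase.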